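Notes to self on one pair that differs in a single group. Reading the drawings to begin with: the isocyanate `CC(C)(N)[N:1]=[C:2]=O` is the same molecule in both reactions. Its N1 carries a carbon with two methyl groups and an amino group, and its C2 sits between N1 and the oxygen. The other reactant is what changes. In the methyl member it is `C[CH3:4]`, in the hydrogen member `[CH4:4]`. The varied group sits directly on C4, an atom that gives up one bond and takes on another.

The labelled reaction of the methyl member is `CC(C)(N)[N:1]=[C:2]=O.C[CH3:4]>>CC(C)(N)[NH:1][C:2](=O)[CH2:4]C`, and that of the hydrogen member is `CC(C)(N)[N:1]=[C:2]=O.[CH4:4]>>CC(C)(N)[NH:1][C:2](=O)[CH3:4]`. Between reactant and product, C4-C2 forms, N1-H4 forms and C4-H4 breaks. The drawn double bond N1-C2 drops to a single bond. The reacting atoms N1, C2, C4 and H4 make a ring of four atoms at the transition state.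

What would one expect from the structures alone? The forecaster reasoned that any difference should come from the alkane, since the isocyanate is shared. It pictured H4 as partly positive and expected C4 to take on some negative and some radical-like character. The forecaster argued that a methyl group on C4 should weaken the bond to H4 and should stabilise the density building up on C4. It thought the extra group near C2 would cost something, but it judged that this cost would weigh less than the electronic help. The methyl member was therefore expected to have the barrier that lies below the other.

Conventions for the energies: barriers are counted from the separate reactants, each as the data set optimised it on its own; unless something else is named they are given in electronic energy, in the gas phase, at B3LYP-D3/TZVP. The energies are the RGD1 data set's own, at B3LYP-D3/TZVP; the set assigned each saddle point to its reaction with a trained classifier and reports no path followed from any of them at a DFT level; bond orders and charges are ours, at B3LYP-D3(BJ)/def2-SVP on the data set's geometries.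

On which member sits where: the blind forecast that the methyl member would have the lower barrier holds: the barrier in electronic energy at B3LYP-D3/TZVP in the gas phase (above the separate reactants, each as the data set optimised it on its own) for the hydrogen member, 71.1 kcal/mol, is higher than that for the methyl member, 69.7 kcal/mol. As a difference, the barrier in electronic energy at B3LYP-D3/TZVP in the gas phase (above the separate reactants, each as the data set optimised it on its own) of the methyl member lies 1.4 kcal/mol below that of the hydrogen member. On the size of the gap: the blind forecast of 2.5 kcal/mol for the gap by which the methyl member would lie below the other, both barriers taken in electronic energy at B3LYP-D3/TZVP in the gas phase (above the separate reactants, each as the data set optimised it on its own), came out 1.1 kcal/mol too large, which counts as a hit.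

Now the two saddle points, one picture each. For bond orders and charges, the charges are IAO charges and the bond orders are of Wiberg's kind, in the IAO basis, at B3LYP-D3(BJ)/def2-SVP on the data set's geometries. The group stands on C4. The bond to ask about next is C4-H4, set against N1-H4. For one member, C4-H4 is further along than N1-H4 at the transition state of the methyl member. For the other, at the transition state of the hydrogen member, N1-H4 is less advanced than C4-H4, and at the transition state of the hydrogen member, C4-C2 and N1-H4 are about equally far along. On position, the transition state is central in both members. Side by side, the two members are about the same in the share of its change in bond order that C4-C2 has made, the share of its change in bond order that N1-H4 has made, the share of its change in bond order that C4-H4 has made, the charge on H4 and the charge on N1, all at the transition state.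

What differs is the carbon bearing the varied group: the charge on C4 at the transition state of the hydrogen member, -0.62 e, is more negative than that at the transition state of the methyl member, -0.43 e. Its new bonding partner shows a charge of 0.47 e on C2 at the transition state of the methyl member and a charge of 0.49 e on C2 at the transition state of the hydrogen member.

Finally the product side, one amide molecule in each case: the reaction energy in electronic energy at B3LYP-D3/TZVP in the gas phase (between the molecules of the two sides, each as the data set optimised it on its own) for the methyl member, -14.0 kcal/mol, is lower than that for the hydrogen member, -10.2 kcal/mol.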